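Take the reaction as drawn: `FC(F)(F)/[CH:4]=[CH:8]/[CH:5]=[CH2:7].O=C1NC(=O)[CH:9]=[CH:6]1>>O=C1NC(=O)[C@H:9]2[C@H:4](C(F)(F)F)[CH:8]=[CH:5][CH2:7][C@@H:6]12`. Which groups sit at the reacting atoms? C4 carries the trifluoromethyl group, and C7 is a bare methylene end. C6 and C9 each carry a carbonyl group of a five-membered ring that also holds a nitrogen. What must change? Two bonds form, C7-C6 and C4-C9, and the product holds a new six-membered ring. C5-C8 rises to a double bond. C8-C4 drops to a single bond, C7-C5 drops to a single bond, and C6-C9 drops to a single bond.

The step drawn here, read from left to right, is a Diels-Alder reaction.

What would one predict from these structures alone? The forecaster reasoned that the trifluoromethyl group would lower the highest occupied orbital of the diene. It reasoned that this would weaken the electronic match with the electron-poor ring partner. The forecaster expected the group to get in the way of the new bond at C4. A barrier above that of the unsubstituted diene would be expected on both counts. The forecaster argued that two new sigma bonds in place of two pi bonds would release energy. The forecaster thought the group on C4 would reduce that gain slightly.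

What has to be fixed before any barrier means something? The convention comes first. The setting, unless another is named: electronic energy, ωB97M-V/def2-TZVP//B3LYP-D3(BJ)/def2-SVP, the gas phase, with a barrier measured from the separated molecules. Under it, the calculation finds a barrier of 18.4 kcal/mol above the separated molecules, in electronic energy at ωB97M-V/def2-TZVP//B3LYP-D3(BJ)/def2-SVP in the gas phase. The blind forecast of 22.5 kcal/mol for the barrier in electronic energy above the separated molecules at ωB97M-V/def2-TZVP//B3LYP-D3(BJ)/def2-SVP in the gas phase turned out 4.1 kcal/mol too high.

Is a bare electronic energy enough? Zero-point energy is the vibrational energy that a molecule keeps even at absolute zero. Once it is counted, the saddle point stands at a barrier of 20.0 kcal/mol above the separated molecules, in electronic energy with zero-point energy at ωB97M-V/def2-TZVP//B3LYP-D3(BJ)/def2-SVP in the gas phase. Enthalpy brings a barrier of 19.3 kcal/mol above the separated molecules, in enthalpy at ωB97M-V/def2-TZVP//B3LYP-D3(BJ)/def2-SVP in the gas phase. Free energy comes next, with a barrier of 32.8 kcal/mol above the separated molecules, in free energy (harmonic, 1 atm) at ωB97M-V/def2-TZVP//B3LYP-D3(BJ)/def2-SVP in the gas phase. What of the low modes? Their treatment after Grimme yields a barrier of 33.7 kcal/mol above the separated molecules, in free energy (low modes after Grimme, 1 atm) at ωB97M-V/def2-TZVP//B3LYP-D3(BJ)/def2-SVP in the gas phase. And the standard state? A change of it leaves a barrier of 31.8 kcal/mol above the separated molecules, in free energy (low modes after Grimme, 1 M) at ωB97M-V/def2-TZVP//B3LYP-D3(BJ)/def2-SVP in the gas phase. The harmonic treatment has a barrier of 30.9 kcal/mol above the separated molecules, in free energy (harmonic, 1 M) at ωB97M-V/def2-TZVP//B3LYP-D3(BJ)/def2-SVP in the gas phase.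

From where is the climb counted? The two partners also form a complex, and that is a second zero. From it, the calculation has a barrier of 20.8 kcal/mol above the complex of the two partners, in electronic energy at ωB97M-V/def2-TZVP//B3LYP-D3(BJ)/def2-SVP in the gas phase. The same zero gives a barrier of 23.6 kcal/mol above the complex of the two partners, in free energy (low modes after Grimme, 1 atm) at ωB97M-V/def2-TZVP//B3LYP-D3(BJ)/def2-SVP in the gas phase.

Where does the step lead? The path ends with a -46.6 kcal/mol reaction energy between the minima at the two ends of the path, in electronic energy at ωB97M-V/def2-TZVP//B3LYP-D3(BJ)/def2-SVP in the gas phase. The geometry level has a -43.7 kcal/mol reaction energy between the minima at the two ends of the path, in electronic energy at B3LYP-D3(BJ)/def2-SVP in the gas phase. The step comes to a -50.9 kcal/mol reaction energy between the separate, relaxed molecules of the two sides, in electronic energy at ωB97M-V/def2-TZVP//B3LYP-D3(BJ)/def2-SVP in the gas phase. The blind forecast of -38.0 kcal/mol for the reaction energy in electronic energy between the separate, relaxed molecules of the two sides at ωB97M-V/def2-TZVP//B3LYP-D3(BJ)/def2-SVP in the gas phase turned out 12.9 kcal/mol too high. This step's numbers are for its exo transition state, which lies above the endo one.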